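As drawn, `C(CCCCC)CC[C@H]1[C@H]([C@H](O)[C@H](O)C[N:4]1C)O.C[CH2:5][Br:1]>>CCCCCCCC[C@H]1[C@@H](O)[C@H](O)[C@H](O)C[N@+:4]1(C)[CH2:5]C.[Br-:1]` sets the ring nitrogen N4 of the substrate beside the methylene carbon C5 of the bromoethane. N4 carries a methyl group and has two ring neighbours: a methylene carbon and a carbon that bears an octyl chain. The three remaining ring carbons bear hydroxyl groups. C5 carries a methyl group, two hydrogens and Br1.

The change drawn is a displacement of halide from an alkyl halide by a tertiary amine.

Between the two sides, N4-C5 forms and C5-Br1 breaks. In the product N4 carries a positive charge and bromide stands as an anion. How high is the saddle point between these sides? And what does the word barrier stand for here: which kind of energy, counted from which zero?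

Any height needs a convention: gas-phase electronic energy is meant, counted from the separate molecules, unless said otherwise. A neural network potential named OrbMol v2 yielded both energies and geometries. For this step the computation finds a barrier of 25.7 kcal/mol, in electronic energy, above the separate molecules. The barrier belongs to a single initial conformer.

What becomes of this number when the bare electronic energy gives way to free energy? The treatment of low modes after Grimme places the entropy of each vibration between that of a harmonic oscillator and that of a free rotor, closer to the rotor the softer the vibration, while zero-point energy and enthalpy stay harmonic. Free energy (1 atm, 298 K, low modes after Grimme) instead of electronic energy lifts the barrier from the isolated molecules by 14.2 kcal/mol. The saddle point then carries a barrier of 39.9 kcal/mol, in free energy, above the separated molecules.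

From where is the barrier counted? Two molecules offer two zeros: the pair taken apart, and the pair bound to each other at the minimum on the reactant side. Counting from the two partners' complex instead of the separated molecules adds 4.1 kcal/mol to the electronic barrier. Here the calculation shows a barrier of 29.8 kcal/mol, in electronic energy, above the complex of both partners. The free-energy counterpart is a barrier of 32.1 kcal/mol, in free energy, above the partners' complex. The potential approximates ωB97M-V in def2-TZVPD.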